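`[CH2:7]=[S+:5][O-:4].O=C/[CH:6]=[CH:9]/C(F)(F)F>>O=C[C@H:6]1[O:4][S:5][CH2:7][C@@H:9]1C(F)(F)F`

`[CH2:7]=[S+:5][O-:4].CC/[CH:9]=[CH:6]/C=O>>CC[C@H:9]1[CH2:7][S:5][O:4][C@@H:6]1C=O`

The two reactions shown share their class: either one, taken from left to right as drawn, is a 1,3-dipolar cycloaddition of a sulfine (a thiocarbonyl oxide) to an alkene.

The trifluoromethyl member carries a trifluoromethyl group on C9 where the ethyl member carries an ethyl group, and the two drawings differ in nothing else. On the left-hand side of each reaction stand two separate molecules. One is the sulfine, in which C7 is doubly bonded to S5, with S5 formally positive and O4, bonded to S5, formally negative. The other is an alkene whose double bond joins C6 to C9, with a formyl group on C6. On the right-hand side stands one molecule without formal charges, built on a five-membered ring of C6, O4, S5, C7 and C9. The right-hand side has two new bonds, C7-C9 and O4-C6. No bond is gone outright: C7-S5 drops to a single bond, and C9-C6 drops to a single bond. The varied group stands directly on C9, one of the atoms whose bonds change, on both sides of the reaction: in the alkene at one end of the double bond, and in the ring on the carbon bonded to C7 and C6. In the trifluoromethyl member, the atom attached to C9 is the carbon bearing three fluorines; in the ethyl member, it is the methylene carbon of the ethyl group.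

Neither the kind of energy nor the medium changes: each number is an electronic reaction energy in the gas phase; lower means further towards the negative; at 1.0 kcal/mol or less apart, two reaction energies are too close to call; either member's reaction energy is a difference between the separate, relaxed molecules of the two sides: right-hand side less left-hand side; the structures of reactants and products were optimised once, at B3LYP-D3(BJ)/def2-SVP, and both levels use them.

At B3LYP/def2-SVP, -39.2 kcal/mol is computed as the reaction energy of the trifluoromethyl member, -33.2 kcal/mol as that of the ethyl member: a difference of 6.0 kcal/mol, and the trifluoromethyl member lies lower.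

The trifluoromethyl member has a reaction energy of -46.4 kcal/mol at B3LYP-D3(BJ)/def2-SVP, the ethyl member one of -40.7 kcal/mol; the two differ by 5.7 kcal/mol, with the trifluoromethyl member the lower.

On paper, the ethyl member's reaction forwards and the trifluoromethyl member's backwards add up to an exchange, whose energy is the ethyl member's reaction energy less the trifluoromethyl member's.

Putting B3LYP-D3(BJ)/def2-SVP in place of B3LYP/def2-SVP shifts the trifluoromethyl member's reaction energy by -7.2 kcal/mol and the ethyl member's by -7.5 kcal/mol: the difference goes from +6.0 kcal/mol to +5.7 kcal/mol, a change of 0.3 kcal/mol.

In this class, where 495 pairs of 378 reactions are counted, one reaction energy shifts by 9.3 kcal/mol and a pair's difference by 0.5 kcal/mol (median sizes); in eight pairs out of ten the difference changes by 1.2 kcal/mol at most; a lower member is named at B3LYP/def2-SVP in 386 pairs; at B3LYP-D3(BJ)/def2-SVP that member stays lower in 357, gives way in none, and the call is too close in 29; the pairs counted for the class include this pair.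

In the case of one more pair from this class, take the difference at B3LYP-D3(BJ)/def2-SVP to be its value at B3LYP/def2-SVP: within 1.2 kcal/mol of that value eight times out of ten; of the 386 ranked pairs the ranking survives in 357; for a single reaction energy the median shift is 9.3 kcal/mol: at least twice a difference's 0.5 kcal/mol; the accuracy of either level is not what these counts test.

Carried over unchanged, this pair's difference would be off by 0.3 kcal/mol, within the 1.2 kcal/mol allowed; at B3LYP/def2-SVP as at B3LYP-D3(BJ)/def2-SVP, the lower reaction energy belongs to the trifluoromethyl member.

How often such an estimate holds was counted on some computed cases of the class; for further cases it may hold less often.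

Oxidised sulfur needs a larger basis than def2-SVP. B3LYP-D3(BJ)/def2-SVP puts the reaction energies too low: on the same geometries ωB97M-V/def2-TZVP gives -37.9 kcal/mol for the trifluoromethyl member and -32.2 kcal/mol for the ethyl member.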